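Student: How high is the barrier when the hydroxyl group of `N/N=N/C(=O)O` moves from carbon to nitrogen, and how near did a forecast made from the structures alone come?

Tutor: Let us start with what the forecaster could see. It had the two drawn structures, `N/[N:7]=[N:9]/[C:5](=O)[OH:6]` and `N[N:7]([N:9]=[C:5]=O)[OH:6]`, the list of bonds that change, and the name of the method and the medium. It saw no energy, no distance and no bond order from the calculation. Everything it said had to come from the drawings.

Read the drawings yourself. In the reactant the hydroxyl oxygen O6 sits on the carbon C5, which also carries a carbonyl oxygen. C5 is bonded to N9, N9 is doubly bonded to N7, and N7 carries an amino group. In the product O6 sits on N7. So O6-C5 breaks and N7-O6 forms. The drawn double bond moves as well: N7-N9 drops to a single bond, and N9-C5 rises to a double bond, which leaves C5 doubly bonded on both sides. The reacting atoms N7, N9, C5 and O6 make a ring of four atoms at the transition state.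

From this ring the forecaster reasoned toward the barrier. It reasoned that the oxygen would have to hold on to two atoms at the two ends of a bent unit of three atoms. It expected the angles at O6 and at N9 to be forced away from the values they prefer. The forecaster judged that the substituents would give no help. The amino group was thought to enrich N7 and so to make it a poorer place for an incoming oxygen. The forecaster argued that the conjugation between the carbonyl group and the hydroxyl group would be given up on the way. On all this it expected a high barrier.

For the place of the transition state the forecaster reasoned from the bonds exchanged. It thought that a weak nitrogen-oxygen single bond in the product should put the product above the reactant. A transition state closer to the product was therefore expected, with the breaking bond stretched a good way and the forming bond already partly made. Its two guessed distances were set between the usual lengths of such bonds and that picture.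

Now the calculation, beginning with geometry. The path starts with an O6-C5 distance of 1.35 Å at the reactant end of the path and finishes with an N7-O6 distance of 1.46 Å at the product end of the path. Between them, the saddle point shows 1.80 Å for N7-O6 and 1.96 Å for O6-C5 at the transition state. As for the course of the path, the path runs in one stage.

To say how far each bond has come we need a convention: bond orders are Wiberg bond orders in the IAO basis and charges are IAO charges. On that scale, N7-O6 stands at 61% of its change in bond order at the transition state, and O6-C5 stands at 72% of its change in bond order. For the pair, the two forming and breaking bonds have made 67% of their change in bond order on average. The calculation also gives an N7-N9 bond order of 1.07 and an N9-C5 bond order of 1.60.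

Next come the energies, and they need their convention too: the level is B3LYP-D3(BJ)/def2-SVP in the gas phase and the energies are given in electronic energy, unless something else is named; a barrier is counted from the minimum at the reactant end of the path. The calculation gives a reaction energy of 51.9 kcal/mol in electronic energy between the minima at the two ends of the path at B3LYP-D3(BJ)/def2-SVP in the gas phase. For the climb itself, the same saddle point gives a barrier in electronic energy above the minimum at the reactant end of the path in the gas phase of 70.2 kcal/mol at M06-2X/def2-TZVP, 66.2 kcal/mol at ωB97M-V/def2-TZVP and 64.0 kcal/mol at B3LYP-D3(BJ)/def2-SVP.

That leaves the guesses, one at a time. On the position of the saddle point along the path: the blind forecast that the transition state would be late holds: this is a late transition state. On the forming bond: the blind forecast of 1.90 Å for N7-O6 at the transition state came out 0.10 Å too long, which counts as a hit. On the breaking bond: the forecast of 1.80 Å for O6-C5 came out 0.16 Å too short. On the height of the climb: the blind forecast of 50.0 kcal/mol for the barrier in electronic energy above the minimum at the reactant end of the path at B3LYP-D3(BJ)/def2-SVP in the gas phase came out 14.0 kcal/mol too low.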